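What did the forecaster have in hand, and what was withheld? It had the two drawn molecules, the list of bonds that change, the method and the medium. It had no energy, no length and no bond order from the calculation. The names come first: partner A is `Br[c:6]1[cH:8][cH:7]o[cH:9]1`, which bears C6, C7, C8 and C9, and partner B is `O=C1[CH:5]=[CH:2]C(=O)C(F)=C1`, which bears C2 and C5.

The drawings show this much. A five-membered ring with one oxygen carries bromine on C6, and its two carbons next to oxygen are C7 and C9. The other molecule is a six-membered ring with two carbonyl groups, a fluorine on one of its double bonds, and C2 and C5 as the unsubstituted one. C7-C5 forms and C9-C2 forms, and the whole change is written `Br[c:6]1[cH:8][cH:7]o[cH:9]1.O=C1C=C(F)C(=O)[CH:2]=[CH:5]1>>O=C1C=C(F)C(=O)[C@H:2]2[C@@H:9]3O[C@@H:7]([CH:8]=[C:6]3Br)[C@@H:5]12`.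

How high would the barrier be? The forecaster reasoned that the two carbonyl groups and the fluorine should make the six-membered ring a willing acceptor of electrons. It thought that the five-membered ring would be a reluctant partner, since its delocalisation must be given up. The forecaster argued that the bromine would pull electron density away and so weaken the ring as a donor. From this balance it expected a barrier of middling height. Where would the saddle point lie? The forecaster concluded that a barrier of that kind should go with a central transition state, and that both new bonds would still be long there. Would the two lengths be equal? The forecaster thought that the bromine next to C9 would hold C9-C2 back, and that C7-C5 should therefore be the shorter of the pair.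

Now to what has to be known, one item at a time. The geometry is the starting question, and the reacting atoms form a ring of six atoms in an endo arrangement. How far apart are C7 and C5 at that point? The optimised saddle point has C7-C5 measuring 2.04 Å at the transition state. On this distance, the forecast of 2.20 Å for C7-C5 came out 0.16 Å too long. What of the other pair of carbons? The same structure shows C9-C2 measuring 2.11 Å. The forecast of 2.32 Å for C9-C2 came out 0.21 Å too long.

A length says nothing yet about how much bonding is present, and for that a definition is needed: the bond orders are of Wiberg's kind, in the IAO basis and the charges are IAO charges, at B3LYP-D3(BJ)/def2-SVP. In these terms the bond order of C7-C5 at the transition state, 0.48, and that of C9-C2, 0.43, are about the same. How much of each bond's whole change is that? C7-C5 stands at 51% of its change in bond order at the transition state, and C9-C2 stands at 47% of its change in bond order. The bond inside partner B has to answer too, and it is found with a bond order of 1.31 for C5-C2. That settles where the saddle point stands on the path: the blind forecast that the transition state would be central holds: the saddle point is central.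

The energy remains, and a sceptic asks what kind of energy and counted from where. The convention is this: unless something else is named, an energy here is an electronic energy at ωB97M-V/def2-TZVP on geometries from B3LYP-D3(BJ)/def2-SVP in the gas phase, and a barrier is counted from the separated molecules. What does bending the two molecules into shape cost, and what is returned? The 25.2 kcal/mol of electronic energy to distort partner A, the 14.3 kcal/mol of electronic energy to distort partner B and the electronic interaction energy of -29.3 kcal/mol between them add up to the barrier of 10.2 kcal/mol in electronic energy above the separated molecules at B3LYP-D3(BJ)/def2-SVP in the gas phase. The climb that remains to be named is a barrier in electronic energy above the separated molecules at ωB97M-V/def2-TZVP//B3LYP-D3(BJ)/def2-SVP in the gas phase that comes to 12.9 kcal/mol. As for that height, the blind forecast of 17.0 kcal/mol for the barrier in electronic energy above the separated molecules at ωB97M-V/def2-TZVP//B3LYP-D3(BJ)/def2-SVP in the gas phase came out 4.1 kcal/mol too high.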